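How do I read this step, `C[S@@:2](=[O:7])[S:9][CH:4](CC#N)CC#N>>C[S:2][OH:7].N#CC[C:4](CC#N)=[S:9]`, bond by bond, and what stands on each side of it?

Start with the bonds that have to be made and broken: H4-O7 forms, while H4-C4 and S9-S2 break. The step drawn here, read from left to right, is a syn elimination of a thiosulfinate over five centres, giving a thiocarbonyl compound and a sulfenic acid. On the left stands one molecule, the thiosulfinate `C[S@@:2](=[O:7])[S:9][CH:4](CC#N)CC#N`. Its S2 carries a methyl group, O7, drawn with a double bond, and S9, and S2 is drawn as a stereocentre. S9 links S2 to C4. C4 bears H4 and two identical methylene arms, each ending in a cyano group. On the right stand two molecules. The sulfenic acid `C[S:2][OH:7]` carries the methyl group on S2, with O7 between S2 and H4: H4 passes from C4 to O7, and S2-O7 drops to a single bond. S2 has no stereo mark in this molecule. In the thiocarbonyl compound `N#CC[C:4](=[S:9])CC#N`, S9 is bonded to C4 and to nothing else: C4-S9 rises to a double bond. The two methylene arms flank C4, which carries no hydrogen.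

All energies are electronic energies in the gas phase; one set of geometries, optimised at B3LYP-D3(BJ)/def2-SVP, serves both levels; by reaction energy is meant the difference between the separate, relaxed molecules of the two sides. The reaction energy of this step is 19.2 kcal/mol at B3LYP-D3(BJ)/def2-SVP, 24.9 kcal/mol at B3LYP-D3(BJ)/def2-TZVP: the reaction energy shifts by +5.7 kcal/mol. For this class (83 counted steps), the median shift is +7.1 kcal/mol, with eight of ten between +5.6 kcal/mol and +8.2 kcal/mol; this step is among those counted and lies inside that span. On a further step of the class, the estimate of the reaction energy at B3LYP-D3(BJ)/def2-TZVP is the value at B3LYP-D3(BJ)/def2-SVP plus 7.1 kcal/mol, usually to within 1.5 kcal/mol, that span's farthest reach from its median; it is the shift's spread that the margin measures: how near either level comes to the true value is another matter. For this step the rule yields 19.2 kcal/mol plus 7.1 kcal/mol, that is 26.3 kcal/mol; the calculation at B3LYP-D3(BJ)/def2-TZVP has 24.9 kcal/mol; the difference, 1.4 kcal/mol, is inside the margin.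

How often such an estimate holds was counted on some computed cases of the class; for further cases it may hold less often.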